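`c1ccc(O[C@@H:6]([CH2:2][CH:3]=[CH2:5])[CH:8]=[CH2:7])cc1>>c1ccc(O/[CH:6]=[CH:8]\[CH2:7][CH2:5][CH:3]=[CH2:2])cc1`

`O=[N+]([O-])[C@H:6]([CH2:2][CH:3]=[CH2:5])[CH:8]=[CH2:7]>>O=[N+]([O-])/[CH:6]=[CH:8]\[CH2:7][CH2:5][CH:3]=[CH2:2]`

Taken from left to right as drawn, the one reaction is a Cope rearrangement and so is the other.

Same skeleton in both the phenoxy member and the nitro member. The left-hand side is one open-chain molecule with six carbons in the order C5, C3, C2, C6, C8, C7, and its double bonds are C5-C3 and C8-C7 at the two ends of that chain. The right-hand side is again one open-chain molecule, now with six carbons in the order C6, C8, C7, C5, C3, C2.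

What changes between the two sides, for both members: C5-C7 forms, joining the two chain ends of the left-hand side, and C2-C6 breaks. C5-C3 drops to a single bond, and so does C8-C7. C3-C2 rises to a double bond, and so does C6-C8.

The one changed group stands on C6: a phenoxy group, bound through its oxygen, in the phenoxy member, and a nitro group, bound through its nitrogen, in the nitro member. On the left-hand side, C6 carries that group and also holds C2-C6, the bond that breaks. On the right-hand side the group is on C6 again, now a carbon of the double bond C6-C8. C5-C7 is further off: C8 lies between C6 and C7.

Lower means further towards the negative; at 1.0 kcal/mol or less apart, two reaction energies are too close to call; the structures of reactants and products were optimised once, at B3LYP-D3(BJ)/def2-SVP, and both levels use them; both reaction energies are defined alike: the difference between the reactant and the product, each at its lowest located minimum, with the left-hand side subtracted; gas phase and electronic energy are common to the four reaction energies.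

The reaction energies at B3LYP-D3(BJ)/def2-SVP are -3.9 kcal/mol (the phenoxy member) and 0.5 kcal/mol (the nitro member): a difference of 4.4 kcal/mol, and the phenoxy member lies lower.

For the reaction energy at B3LYP-D3(BJ)/def2-TZVP the calculation returns -2.9 kcal/mol for the phenoxy member and 1.4 kcal/mol for the nitro member: a difference of 4.3 kcal/mol, and the phenoxy member lies lower.

The nitro member's reaction energy less the phenoxy member's equals the energy of an exchange on paper, in which the nitro member's reaction runs forwards and the phenoxy member's backwards.

The shifts from B3LYP-D3(BJ)/def2-SVP to B3LYP-D3(BJ)/def2-TZVP are +1.0 kcal/mol (the phenoxy member) and +0.9 kcal/mol (the nitro member); the difference reads +4.4 kcal/mol at B3LYP-D3(BJ)/def2-SVP and +4.3 kcal/mol at B3LYP-D3(BJ)/def2-TZVP and so changes by 0.1 kcal/mol.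

From 192 reactions of this class 249 pairs were formed and counted: a reaction energy shifts by 0.5 kcal/mol in the median, a difference by 0.5 kcal/mol (sizes only); eight in ten differences change by 0.9 kcal/mol at most; 184 pairs can be ranked at B3LYP-D3(BJ)/def2-SVP, and at B3LYP-D3(BJ)/def2-TZVP the ranking is unchanged in 166, reversed in none and lost, as too close, in 18; this pair was itself counted.

For a pair of the class that was not counted, estimate the difference at B3LYP-D3(BJ)/def2-TZVP by the one at B3LYP-D3(BJ)/def2-SVP; eight times out of ten the two lie within 0.9 kcal/mol; the ranking is kept in 166 of 184 ranked pairs; for a single reaction energy the median shift, 0.5 kcal/mol, is not above the 0.5 kcal/mol by which a difference changes; the counts compare one setting with the other and give no verdict on either level.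

Carried over unchanged, this pair's difference would be off by 0.1 kcal/mol, within the 0.9 kcal/mol allowed; at B3LYP-D3(BJ)/def2-SVP as at B3LYP-D3(BJ)/def2-TZVP, the lower reaction energy belongs to the phenoxy member.

How often such an estimate holds was counted on some computed cases of the class; for further cases it may hold less often.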